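What the forecaster could see was the pair of drawn structures, `C[C:9](=[O:3])C(C)(C)[CH2:4][OH:7]` on one side and `C[CH:9]([OH:3])C(C)(C)[CH:4]=[O:7]` on the other, along with the list of bonds that change; what it could not see was any number from the calculation. The drawn structures already fix the bookkeeping. H4 sits on C4 in the reactant and on C9 in the product. H7 sits on O7 in the reactant and on O3 in the product. C4 and C9 are both attached to the same quaternary carbon, which also carries two methyl groups. In the course of the step C4-O7 rises to a double bond and C9-O3 drops to a single bond.

From this the forecaster reasoned that H4 travels as a hydride between two carbons joined through one atom, and it reasoned that the bridge would therefore be tight and bent. The proton H7 was expected to have the easier route, and the forecaster thought that this part of the motion should be the more advanced at the saddle point. The forecaster argued that the absence of catalyst and solvent should make the hydride bridge costly, and it reasoned that the accompanying proton shift would relieve some of that cost. The exchange of a ketone and a primary alcohol for an aldehyde and a secondary alcohol was expected to be close to thermoneutral, so the forecaster concluded that the transition state should lie in the middle of the path. For the lengths, the hydride was expected to stand roughly midway with a stretched contact to C9, and the contact of the proton with O3 was expected to be short already.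

Geometry comes before energy. In the optimised saddle point the reacting atoms form a ring of six atoms, and the path has a single stage. The carbon that receives the hydride is found with a C9-H4 distance of 1.57 Å at the transition state, against a C9-H4 distance of 1.11 Å at the product end of the path. The blind forecast of 1.38 Å for C9-H4 at the transition state is 0.19 Å shorter than the calculated value. On the donor side the structure has a C4-H4 distance of 1.39 Å. The proton is located with an O3-H7 distance of 1.09 Å and an O7-H7 distance of 1.40 Å. On the oxygen side, the forecast of 1.12 Å for O3-H7 is 0.03 Å longer than the calculated value and counts as a hit.

How far each bond has come is a matter of bond orders; the bond orders are of Wiberg's kind, in the IAO basis and the charges are IAO charges, at B3LYP-D3(BJ)/def2-SVP. For the two bonds of the proton, O3-H7 stands at 68% of its change in bond order at the transition state and O7-H7 stands at 68% of its change in bond order. For the two bonds of the hydride, C9-H4 stands at 38% of its change in bond order and C4-H4 stands at 47% of its change in bond order. Over the whole set, the four forming and breaking bonds have made 55% of their change in bond order on average, and the analysis assigns a synchronicity of 0.84 at the transition state. As to where the saddle point lies, the blind forecast that the transition state would be central holds: the transition state is central.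

The energies remain, and a convention is needed for them: energies are given in electronic energy at M06-2X/def2-TZVP//B3LYP-D3(BJ)/def2-SVP in the gas phase, unless something else is named, and a barrier is counted from the minimum at the reactant end of the path. Between its two ends the step has a reaction energy of 3.8 kcal/mol in electronic energy between the minima at the two ends of the path at M06-2X/def2-TZVP//B3LYP-D3(BJ)/def2-SVP in the gas phase. At this level the step is more uphill than the nearly thermoneutral exchange that the forecaster expected. On the geometry level itself the computation yields a barrier of 53.4 kcal/mol in electronic energy above the minimum at the reactant end of the path at B3LYP-D3(BJ)/def2-SVP in the gas phase. A second functional returns a barrier of 56.4 kcal/mol in electronic energy above the minimum at the reactant end of the path at ωB97M-V/def2-TZVP//B3LYP-D3(BJ)/def2-SVP in the gas phase. The reference value of this discussion is a barrier of 56.7 kcal/mol in electronic energy above the minimum at the reactant end of the path at M06-2X/def2-TZVP//B3LYP-D3(BJ)/def2-SVP in the gas phase. The blind forecast of 45.0 kcal/mol for the barrier in electronic energy above the minimum at the reactant end of the path at M06-2X/def2-TZVP//B3LYP-D3(BJ)/def2-SVP in the gas phase lies 11.7 kcal/mol under the calculated value.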